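`CC(C)(C)[N:6]=[N+:7]=[N-:3].COC[CH:1]=[CH2:5]>>COC[C@H:1]1[N:6](C(C)(C)C)[N:7]=[N:3][CH2:5]1`

`O=[N+]([O-])c1ccc([N:6]=[N+:7]=[N-:3])cc1.COC[CH:1]=[CH2:5]>>COC[C@@H:1]1[N:6](c2ccc([N+](=O)[O-])cc2)[N:7]=[N:3][CH2:5]1`

Taken from left to right as drawn, the one reaction is a 1,3-dipolar cycloaddition of an azide to an alkene and so is the other.

Same in both: the alkene partner `[CH2:5]=[CH:1]COC` on the left-hand side, with C1 and C5 as its double-bonded carbons, and an azide chain of N6, N7 and N3 as the other partner. For the tert-butyl member that partner is `CC(C)(C)[N:6]=[N+:7]=[N-:3]`, for the 4-nitrophenyl member it is `O=[N+]([O-])c1ccc([N:6]=[N+:7]=[N-:3])cc1`. Each right-hand side is a single molecule, `COC[C@H:1]1[N:6](C(C)(C)C)[N:7]=[N:3][CH2:5]1` for the tert-butyl member and `COC[C@@H:1]1[N:6](c2ccc([N+](=O)[O-])cc2)[N:7]=[N:3][CH2:5]1` for the 4-nitrophenyl member: a five-membered ring of C1, N6, N7, N3 and C5. The right-hand side has two bonds that the left-hand side lacks: N6-C1, to the alkene carbon carrying the methoxymethyl chain, and N3-C5, to the methylene end. C1-C5 drops to a single bond. N6-N7 drops to a single bond as well. The formal charges on N7 and N3 are gone. The one group changed is the one on N6: tert-butyl in the tert-butyl member, 4-nitrophenyl in the 4-nitrophenyl member. On the left-hand side it sits on the proximal azide nitrogen, on the right-hand side on the ring nitrogen between C1 and N7: on both sides directly on an atom whose bonds change. In the 4-nitrophenyl member the nitro group sits further off, on the benzene ring carbon opposite the one bonded to N6.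

What is compared throughout is the electronic reaction energy in the gas phase; a reaction energy is, for both members, the difference between the separate, relaxed molecules of the two sides, left-hand side subtracted from right-hand side; reactants and products keep the structures optimised at B3LYP-D3(BJ)/def2-SVP, at whichever level their energy is computed; lower means more negative or less positive, and a lower member is named only where the two differ by more than 1.0 kcal/mol.

The tert-butyl member's reaction energy at M06-2X/def2-TZVP amounts to -26.2 kcal/mol, the 4-nitrophenyl member's to -29.9 kcal/mol; the 4-nitrophenyl member's reaction energy is the lower of the two, by 3.7 kcal/mol.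

Taken at ωB97M-V/def2-TZVP, the reaction energy is -29.5 kcal/mol in the tert-butyl member's case and -33.0 kcal/mol in the 4-nitrophenyl member's; the difference comes to 3.5 kcal/mol, and the lower value belongs to the 4-nitrophenyl member.

The difference, the 4-nitrophenyl member's reaction energy less the tert-butyl member's, is what a formal exchange would cost or give: the 4-nitrophenyl member's reaction forwards together with the tert-butyl member's backwards.

The tert-butyl member's reaction energy shifts by -3.3 kcal/mol between M06-2X/def2-TZVP and ωB97M-V/def2-TZVP; the 4-nitrophenyl member's shifts by -3.1 kcal/mol; the difference reads -3.7 kcal/mol at M06-2X/def2-TZVP and -3.5 kcal/mol at ωB97M-V/def2-TZVP and so changes by 0.2 kcal/mol.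

For this class the count runs over 490 pairs, which draw on 505 reactions: a pair's difference changes by a median of 0.2 kcal/mol, against 3.4 kcal/mol for a reaction energy alone, both as sizes; in eight pairs out of ten the change is 0.4 kcal/mol or less; ranking is possible at M06-2X/def2-TZVP for 333 pairs: at ωB97M-V/def2-TZVP the ranking comes out the same in 317, opposite in none, too close to call in 16; that count includes this pair.

On a further pair from this class, the difference at M06-2X/def2-TZVP is kept as the estimate at ωB97M-V/def2-TZVP, with 0.4 kcal/mol either way covering eight cases out of ten; the ranking is kept in 317 of 333 ranked pairs; the 0.2 kcal/mol of a difference compares with 3.4 kcal/mol for a reaction energy on its own: at least double; agreement between the two settings is counted; the accuracy of either level is a separate matter.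

Held against that rule, this pair's difference changes by 0.2 kcal/mol, within the rule's 0.4 kcal/mol; and the 4-nitrophenyl member keeps the lower reaction energy from M06-2X/def2-TZVP to ωB97M-V/def2-TZVP.

How often such an estimate holds was counted on some computed cases of the class; for further cases it may hold less often.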